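Note to self: read the drawing through once, slowly. In `C[C:9]#[N+:2][O-:3]`, a methyl group sits on C9, and C9 is triple-bonded to N2, which carries the formal plus charge. O3 hangs on N2 and carries the formal minus charge. In `COB(OC)[C:7]#[CH:1]`, boron with its two methoxy groups sits on C7, and C7 is triple-bonded to C1, the end carbon with one hydrogen. On the right stands `COB(OC)[c:7]1[o:3][n:2][c:9](C)[cH:1]1`, with a ring of five atoms: C7, O3, N2, C9 and C1. The boron group stays on C7, the methyl group stays on C9, and C1 keeps its hydrogen.

The step drawn here, read from left to right, is a 1,3-dipolar cycloaddition of a nitrile oxide to an alkyne.

Two bonds form, C9-C1 and O3-C7. C9-N2 and C1-C7 are triple as drawn on the left and ring bonds on the right.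

Conventions for these notes come next. The setting, unless another is named: electronic energy, B3LYP-D3(BJ)/def2-SVP, the gas phase, with a barrier measured from the complex of the two partners. The bond orders are of Wiberg's kind, in the IAO basis and the charges are IAO charges.

The atoms to watch are C9 with C1 and O3 with C7; in the calculation, at 1% of the stretch of the path in which the bonds change, the electronic energy at B3LYP-D3(BJ)/def2-SVP in the gas phase is 11.0 kcal/mol above the complex of the two partners, with C9-C1 at 2.46 Å (bond order 0.08), O3-C7 at 2.66 Å (0.05).

Where does the transition state lie? The transition state comes at 20% of the stretch of the path in which the bonds change. And how far have the bond changes come there? Judged by how far the bond changes have come at the transition state, 18% on average (under 40% early, over 60% late), the transition state is early; the per cent of the stretch says where it lies on the way, which is another measure.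

How high is that saddle point? The calculation gives a 15.3 kcal/mol barrier in electronic energy above the complex of the two partners at B3LYP-D3(BJ)/def2-SVP in the gas phase. Right beside it stands an 18.4 kcal/mol barrier in electronic energy above the complex of the two partners at ωB97M-V/def2-TZVP//B3LYP-D3(BJ)/def2-SVP in the gas phase.

Now the two new bonds against each other: do C9-C1 and O3-C7 change together, or one after the other? Along the path C9-C1 changes before O3-C7. On the computed path, C9-C1 reaches half of its change at 36% of the stretch of the path in which the bonds change, while O3-C7 reaches half of its change at 61% of that stretch. The path runs in one stage.

Back to the same atoms, C9 with C1 and O3 with C7; the computed path has this: at 99% of the stretch of the path in which the bonds change, the electronic energy at B3LYP-D3(BJ)/def2-SVP in the gas phase is 55.8 kcal/mol below the complex of the two partners, with C9-C1 at 1.45 Å (bond order 1.20), O3-C7 at 1.44 Å (1.05).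

From the point at 99% of that stretch the energy has 13.6 kcal/mol yet to fall to the minimum at the product end of the path. For the step as drawn, the calculation gives a -69.4 kcal/mol reaction energy in electronic energy between the minima at the two ends of the path at B3LYP-D3(BJ)/def2-SVP in the gas phase.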